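Read the groups on the reacting atoms in `CC(=O)[N-:9]/[N+:3](C)=[N:2]/C.C1CC1[CH:6]=[CH2:5]>>CC(=O)[N:9]1[N:3](C)[N:2](C)[CH2:5][C@@H:6]1C1CC1`. N9 carries the acetyl group and the formal negative charge. N3 carries a methyl group and the formal positive charge, and N2 carries a methyl group of its own. On the other partner, C5 is the bare methylene end of the alkene and C6 bears the cyclopropyl ring. N2-C5 and N9-C6 are the new bonds, and the product holds a five-membered ring.

The step drawn here, read from left to right, is a 1,3-dipolar cycloaddition of an azimine to an alkene.

The forecaster reasoned that an azimine was a high-energy dipole and that the acetyl group would temper it. The alkene was thought to carry no strong electronic bias, so the barrier should be that of a dipole meeting a plain olefin. The forecaster expected a clearly downhill reaction because two carbon-nitrogen sigma bonds would replace the alkene pi bond and a weak nitrogen-nitrogen pi bond. Lost conjugation in the acetyl-bearing dipole and lone-pair repulsion along the three-nitrogen chain should pay part of that back.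

To put numbers on this, energies are given in electronic energy at ωB97M-V/def2-TZVP//B3LYP-D3(BJ)/def2-SVP in the gas phase, unless something else is named, and a barrier is counted from the separated molecules. The path computed for this step runs through the exo saddle point. The calculation finds a barrier of 12.4 kcal/mol in electronic energy above the separated molecules at ωB97M-V/def2-TZVP//B3LYP-D3(BJ)/def2-SVP in the gas phase. On the height of this climb, the blind forecast of 16.0 kcal/mol for the barrier in electronic energy above the separated molecules at ωB97M-V/def2-TZVP//B3LYP-D3(BJ)/def2-SVP in the gas phase was 3.6 kcal/mol too high.

The same saddle point can be quoted in other kinds of energy. With zero-point energy it stands at a barrier of 14.2 kcal/mol in electronic energy with zero-point energy above the separated molecules at ωB97M-V/def2-TZVP//B3LYP-D3(BJ)/def2-SVP in the gas phase. Enthalpy gives a barrier of 13.3 kcal/mol in enthalpy above the separated molecules at ωB97M-V/def2-TZVP//B3LYP-D3(BJ)/def2-SVP in the gas phase. Free energy gives a barrier of 28.2 kcal/mol in free energy (harmonic, 1 atm) above the separated molecules at ωB97M-V/def2-TZVP//B3LYP-D3(BJ)/def2-SVP in the gas phase. Treating the low modes after Grimme gives a barrier of 28.3 kcal/mol in free energy (low modes after Grimme, 1 atm) above the separated molecules at ωB97M-V/def2-TZVP//B3LYP-D3(BJ)/def2-SVP in the gas phase.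

The standard state of a free energy for dissolved species fixes the concentration at which each molecule is counted, a set number of moles per litre where a gas counts by its pressure. On that footing the saddle point stands at a barrier of 26.3 kcal/mol in free energy (harmonic, 1 M) above the separated molecules at ωB97M-V/def2-TZVP//B3LYP-D3(BJ)/def2-SVP in the gas phase, and with the Grimme treatment at a barrier of 26.4 kcal/mol in free energy (low modes after Grimme, 1 M) above the separated molecules at ωB97M-V/def2-TZVP//B3LYP-D3(BJ)/def2-SVP in the gas phase.

Where else can the count start? The path also shows a barrier of 17.8 kcal/mol in electronic energy above the complex of the two partners at ωB97M-V/def2-TZVP//B3LYP-D3(BJ)/def2-SVP in the gas phase. The free-energy count from the same complex gives a barrier of 22.5 kcal/mol in free energy (harmonic, 1 atm) above the complex of the two partners at ωB97M-V/def2-TZVP//B3LYP-D3(BJ)/def2-SVP in the gas phase. Counted from the complex of the two partners the barrier in electronic energy at B3LYP-D3(BJ)/def2-SVP in the gas phase is 7.7 kcal/mol higher than counted from the separated molecules. Keep basis-set superposition in mind: with a double-zeta basis, partners that sit close use each other's basis functions, so the complex and the saddle point both come out a few kcal/mol too low relative to the separated molecules.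

Now to where the step leads. The two sides differ by a reaction energy in electronic energy between the separate, relaxed molecules of the two sides at ωB97M-V/def2-TZVP//B3LYP-D3(BJ)/def2-SVP in the gas phase that comes to -53.5 kcal/mol. The blind forecast of -36.0 kcal/mol for the reaction energy in electronic energy between the separate, relaxed molecules of the two sides at ωB97M-V/def2-TZVP//B3LYP-D3(BJ)/def2-SVP in the gas phase was 17.5 kcal/mol too high. The path itself has a reaction energy in electronic energy between the minima at the two ends of the path at ωB97M-V/def2-TZVP//B3LYP-D3(BJ)/def2-SVP in the gas phase that comes to -33.5 kcal/mol. The geometry level gives a reaction energy in electronic energy between the minima at the two ends of the path at B3LYP-D3(BJ)/def2-SVP in the gas phase that comes to -29.3 kcal/mol.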